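The drawn structures come first: `c1(ccc(OC(F)(F)F)cc1)[C@]1([C@@H](O)c2ccccn2)C[C@@](C1)(C)[OH:9].c1[n+:6](cn(c1)C)[C:8](C)=O.[O-:4]C(C(C)C)=O>>c1cc(ccc1[C@]1(C[C@@]([O:9][C:8](C)=O)(C)C1)[C@@H](O)c1ncccc1)OC(F)(F)F.CC(C(=O)[OH:4])C.c1c[n:6]cn1C`. What can be read off them without any calculation? The substrate is built on a four-membered carbon ring. One ring carbon bears a methyl group and the hydroxyl group O9-H9. A second ring carbon bears a phenyl ring with a trifluoromethoxy group, and also a carbon that carries a hydroxyl group and a pyridine ring. This second hydroxyl group is drawn unchanged on the right. The acetyl methylimidazolium carries a positive charge, and its acetyl carbon C8 is bonded to the ring nitrogen N6. The isobutyrate carries a negative charge, drawn on O4. On the right, O9-C8 forms and H9-O4 forms, while C8-N6 breaks and O9-H9 breaks. The change drawn is an acyl transfer from an acyl imidazolium ion to an alcohol, with a carboxylate taking the proton.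

What do the drawings leave open? They give neither the height of the barrier nor the place of H9 between O9 and O4 at the transition state. Both have to be asked for. The forecaster was given the structures, the changing bonds, the method and the questions, and no number.

In the gas phase the forecaster expected the reactants to lie as a tightly bound ion pair. It reasoned that this electrostatic hold would have to be partly reorganised at the transition state, which would raise the barrier. The forecaster argued that an excellent leaving group and charge neutralisation would work against this. The forecaster concluded with one figure for the barrier. For H9 the forecaster argued that the carboxylate would be a strong base in the gas phase. It reasoned that the alcohol would become much more acidic as O9 gave electron density to C8. The forecaster pictured H9 almost centrally between the two oxygens, slightly nearer O9.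

What stands behind any energy has to be named before one is believed. For the energies, counting starts at the minimum at the start of the path, in gas-phase electronic energy; at the reactant end the molecules form a single complex. OrbMol v2 (a neural network potential) provided energies and coordinates. The potential approximates ωB97M-V with def2-TZVPD. A small network trained on related steps at the potential's target DFT level corrected the electronic energies.

How high does the barrier lie? The calculated step has a 5.3 kcal/mol barrier. The blind forecast of 15.0 kcal/mol for the barrier lies 9.7 kcal/mol over the calculated value. And how do the two sides of the step compare? The balance is an energy change of -23.2 kcal/mol between the minima at either end, the products staying together as one complex. The barrier starts from a single conformer and arrangement of the partners, and a lower one may exist.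

What does the transition state look like? One measure has to be defined for that question. GFN2-xTB gave the Wiberg bond orders.

Consider the acetyl carbon. The optimised transition state has an O9-C8 separation of 2.04 Å at the saddle beside an O9-C8 bond order of 0.29. The product has O9-C8 at 1.36 Å at the path's product end. What of the other bond at C8? The reactants have a C8-N6 length of 1.46 Å at the start of the path. The transition state has C8-N6 of length 1.51 Å in the transition structure and a C8-N6 bond order of 0.83.

That leaves the proton, and each of its two contacts has to be checked on its own. What is the measure on the side of O4? The product has an H9-O4 separation of 0.98 Å at the product end. The transition state has an H9-O4 bond order of 0.60 at the transition state and H9-O4 at 1.09 Å at the transition state. The guess of 1.24 Å for H9-O4 is 0.15 Å longer than the calculated value. What is the measure on the side of O9? The reactants have O9-H9 of length 1.03 Å in the path's first minimum. The transition state has an O9-H9 bond order of 0.24 at the saddle and O9-H9 at 1.38 Å at the saddle. The guess of 1.18 Å for O9-H9 is 0.20 Å shorter than the calculated value. Electronic energies include no zero-point energy, and a hydrogen moves in this step. A hydrogen bond that is not drawn joins a hydroxyl hydrogen of the substrate that stays on its atom to O9 at the start and at the saddle point. At the end of this path the imidazole has left the carbon; a shallow tetrahedral adduct on the way is not ruled out at the reference level.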